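`FC(F)(F)c1ccc([C@@H:8]2[CH:6]=[CH:5][S:7]2)cc1>>FC(F)(F)c1ccc(/[CH:8]=[CH:6]/[CH:5]=[S:7])cc1`

`Fc1ccc([C@H:8]2[CH:6]=[CH:5][S:7]2)cc1>>Fc1ccc(/[CH:8]=[CH:6]/[CH:5]=[S:7])cc1`

Read from left to right, both reactions drawn here are of one class: each is a four-electron ring opening of a 2H-thiete.

Start with what the 4-(trifluoromethyl)phenyl member and the 4-fluorophenyl member share. Each reactant is a four-membered ring of one sulfur atom and three carbons, with one carbon-carbon double bond in the ring and an aryl group on the saturated ring carbon. The labels are the same in both: C8 carries the aryl group and one hydrogen, C6 and C5 are the two alkene carbons, and S7 links C5 back to C8. One bond breaks, S7-C8, and no new bond forms between atoms that were apart. In the same step, C6-C8 rises to a double bond, C5-C6 drops to a single bond and S7-C5 rises to a double bond.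

The changed group is the aryl group on C8, an atom that loses a bond: 4-(trifluoromethyl)phenyl in one member, 4-fluorophenyl in the other. The part that differs, trifluoromethyl against fluorine, stands further off, on the ring carbon para to the one bonded to C8. Each product is an open chain running from the aryl group through C8, C6 and C5 to a terminal S7.

Two barriers that lie 1.0 kcal/mol or less apart count as too close to call; no structure is optimised anew for the other kind of energy: geometries and harmonic frequencies are those of B3LYP-D3(BJ)/def2-SVP; all barriers here come from one level, B3LYP-D3(BJ)/def2-SVP, in the gas phase; for either member a barrier is the height above the reactant at its lowest located minimum; a free energy here means 298.15 K and an ideal gas at 1 atm for every molecule.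

The 4-(trifluoromethyl)phenyl member's barrier stands at 15.7 kcal/mol and the 4-fluorophenyl member's at 14.0 kcal/mol in electronic energy; the 4-fluorophenyl member's is the lower by 1.7 kcal/mol.

The 4-(trifluoromethyl)phenyl member comes to a barrier of 14.7 kcal/mol in free energy, the 4-fluorophenyl member to one of 13.5 kcal/mol; between the two lies a gap of 1.2 kcal/mol, the 4-fluorophenyl member being the lower.

From electronic energy to free energy the 4-(trifluoromethyl)phenyl member's barrier moves by -1.0 kcal/mol and the 4-fluorophenyl member's by -0.5 kcal/mol; the gap between the two, counted as the 4-fluorophenyl member's barrier less the 4-(trifluoromethyl)phenyl member's, changes from -1.7 kcal/mol to -1.2 kcal/mol, by 0.5 kcal/mol.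

Taking the counted pairs of the class together, 120 pairs of 97 reactions, by size, the median move is 1.2 kcal/mol for a barrier and 0.2 kcal/mol for a gap, and eight gaps of ten move by 0.5 kcal/mol or less; the order that is called in electronic energy, in 76 pairs, stands in free energy in 73, is turned round in none and is too close to call in 3; this pair is one of those counted.

Where a further pair of the class comes in, what the gap is in electronic energy serves as the estimate in free energy, and eight of ten stay within 0.5 kcal/mol of that; a single barrier is another matter: its median move, 1.2 kcal/mol, is at least twice the gap's, 0.2 kcal/mol; these numbers are on the change of the kind of energy alone, not on how true the harmonic treatment is.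

This pair's gap moves by 0.5 kcal/mol, within the allowance of 0.5 kcal/mol; the pair's order holds: the 4-fluorophenyl member has the lower barrier in electronic energy and in free energy.

How often such an estimate holds was counted on some computed cases of the class; for further cases it may hold less often.

Outside that comparison, on the same geometries, the more reliable ωB97M-V/def2-TZVP gives electronic barriers of 23.3 kcal/mol for the 4-(trifluoromethyl)phenyl member and 21.6 kcal/mol for the 4-fluorophenyl member.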